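Start at the reactant end of the path, with this molecule as drawn: `C/[CH:6]=[CH:8]/[CH2:9][SiH2:3]C1CC1`. Silicon Si3 carries two hydrogens and a cyclopropyl ring, and its fourth bond goes to the methylene carbon C9. From C9 the chain runs on to C8, and C8 shares a double bond with C6, which holds a methyl group. The action lies in Si3 and the three carbons C9, C8 and C6. The product as drawn is `C[C@H:6]([CH:8]=[CH2:9])[SiH2:3]C1CC1`. Si3 now sits on C6, which keeps its methyl group and its own hydrogen, and a terminal double bond joins C8 and C9. That carbon C6 is a stereocentre in the drawing.

As drawn, from left to right, this step is a 1,3-silyl shift of an allylsilane.

Reading the two drawings side by side, a chemist can list the changes at once. At silicon, Si3-C9 breaks and Si3-C6 forms. In the chain, C8-C6 drops to a single bond and C9-C8 rises to a double bond. Seen from silicon, the point of attachment moves from one end of that three-carbon stretch to the other, with C8 in the middle as the carbon that stays unattached to Si3 on both sides. No atom is gained or lost, and the cyclopropyl ring and the hydrogens on silicon come through unchanged as drawn.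

Two things matter to anyone handling this silane: the height of the climb and where its top lies. For the numbers, the level is B3LYP-D3(BJ)/def2-SVP in the gas phase and the energies are given in electronic energy, unless something else is named; a barrier is counted from the minimum at the reactant end of the path. Also, by bond order is meant the Wiberg bond order in the IAO basis.

Take Si3 and its two carbon neighbours in the story, C6 and C9: at 2% of the stretch of the path in which the bonds change the electronic energy at B3LYP-D3(BJ)/def2-SVP in the gas phase is 25.3 kcal/mol above the minimum at the reactant end of the path, with Si3-C6 at 2.81 Å (bond order 0.03), Si3-C9 at 1.92 Å (0.80).

Where does the transition state lie? The transition state comes at 51% of the stretch of the path in which the bonds change.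

How much of the bond change has taken place at that point? The two forming and breaking bonds have made 51% of their change in bond order at the transition state, on average: by that measure (under 40% early, over 60% late) it is central; where it lies on the way, in per cent of the stretch, is another measure.

How high does the path go? The climb comes out as a 47.9 kcal/mol barrier in electronic energy above the minimum at the reactant end of the path at B3LYP-D3(BJ)/def2-SVP in the gas phase. Beside it stands a 45.4 kcal/mol barrier in electronic energy above the minimum at the reactant end of the path at ωB97M-V/def2-TZVP//B3LYP-D3(BJ)/def2-SVP in the gas phase.

Along the path the bonds change in one stage.

Back to Si3 with C6 and C9: at 99% of the stretch of the path in which the bonds change the electronic energy at B3LYP-D3(BJ)/def2-SVP in the gas phase is 21.2 kcal/mol above the minimum at the reactant end of the path, with Si3-C6 at 1.95 Å (bond order 0.79), Si3-C9 at 2.86 Å (0.04). The point at 99% of that stretch is not the path's end: its energy stands 17.4 kcal/mol above the minimum at the product end of the path. Last comes a reaction energy in electronic energy between the minima at the two ends of the path at B3LYP-D3(BJ)/def2-SVP in the gas phase that comes to 3.8 kcal/mol.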